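In `c1ccc([NH2+:4][BH3-:7])cc1.C/[CH:5]=[N:8]/C>>c1ccc([NH:4][BH2:7])cc1.C[CH2:5][NH:8]C`, a phenyl ring sits on the reacting nitrogen N4, and a methyl group sits on each end of the C5-N8 double bond. As drawn, from left to right, this step is a transfer of two hydrogens from an amine borane to an imine.

On the left stand two molecules. The amine borane has N4 carrying the phenyl ring, H4, a second hydrogen and B7, with a formal plus charge on N4. B7 carries three hydrogens, H7 among them, and a formal minus charge. The imine has C5 carrying its methyl group and one hydrogen, and N8 carrying its methyl group and no hydrogen.

On the right stand two uncharged molecules. In one, N4 keeps the phenyl ring and has one hydrogen, and it is joined to B7, which has two hydrogens. The other is an amine. H4 leaves N4 and passes to N8: H4-N8 forms and H4-N4 breaks. H7 leaves B7 and passes to C5: H7-C5 forms and B7-H7 breaks. C5-N8 drops to a single bond. C5 now carries two hydrogens beside its methyl group, and N8 carries one hydrogen beside its methyl group.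

The comparison is of electronic energies in the gas phase; reaction energies are differences between the separate, relaxed molecules of the two sides; the geometries come from B3LYP-D3(BJ)/def2-SVP and stay the same at both levels. The reaction energy of this step is -30.7 kcal/mol at M06-2X/def2-TZVP, -28.9 kcal/mol at ωB97M-V/def2-TZVP; that is a shift of +1.8 kcal/mol. Within the class, over 127 counted steps, the shift has its median at +1.2 kcal/mol; +0.8 kcal/mol to +1.6 kcal/mol holds eight of ten; this step is among those counted and lies over that span. For a further step of this class, its reaction energy at M06-2X/def2-TZVP plus 1.2 kcal/mol stands for the one at ωB97M-V/def2-TZVP, allowing 0.4 kcal/mol (how far that span reaches from its median); that margin is on the change of level alone. Applied to this step, the rule turns -30.7 kcal/mol into -29.5 kcal/mol (plus 1.2 kcal/mol); at ωB97M-V/def2-TZVP the calculation gives -28.9 kcal/mol; the difference, 0.6 kcal/mol, is outside the margin.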